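Look at the groups around the reacting atoms: a phenyl group sits on one end of a carbon-carbon double bond, and a silyl group, a silicon with three hydrogens, sits on a methylene carbon next to the other end of that double bond. The step as drawn is `c1ccc(/[CH:6]=[CH:1]\[CH2:9][SiH3:4])cc1>>c1ccc([C@H:6]([SiH3:4])[CH:1]=[CH2:9])cc1`. As drawn, from left to right, this step is a 1,3-silyl shift of an allylsilane.

Start with the left-hand molecule. C6 is the alkene carbon that holds the phenyl group and one hydrogen. C1 is the other alkene carbon, with one hydrogen of its own between its two carbon neighbours. C9 is the methylene carbon joined to C1, and it carries two hydrogens and Si4. Si4 holds three hydrogens, and C9 is its one carbon neighbour. As drawn, the phenyl group and C9 stand on the same side of the double bond, which is the cis arrangement.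

Now the right-hand molecule. Si4 is bonded to C6, and C9 is a terminal methylene carbon with two hydrogens, double bonded to C1. C6 is now a saturated carbon with four different things on it: the phenyl group, the silyl group, one hydrogen, and the vinyl group made of C1 and C9. That makes C6 a stereocentre, drawn as one hand, and the cis double bond of the left-hand molecule has gone.

Four bonds change in the step. The Si4-C6 bond forms. The Si4-C9 bond breaks. C9-C1 rises to a double bond. C1-C6 drops to a single bond. Silicon thus moves from one end of the three-carbon chain to the other, and the double bond moves the opposite way. The silyl group keeps its three hydrogens on both sides, C1 keeps its hydrogen, and the phenyl group stays on C6. The carbon that silicon leaves carries two hydrogens, and the carbon that silicon reaches carries the phenyl group and one hydrogen.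

Counted from the minimum at the reactant end of the path, the energies are electronic, at B3LYP-D3(BJ)/def2-SVP in the gas phase; how far a bond has come is measured by the share made of its change in Wiberg bond order from end to end of the path. 47.4 kcal/mol is the barrier, +4.1 kcal/mol the reaction energy. The saddle point has Si4-C6 at 2.40 Å (bond order 0.22) and Si4-C9 at 2.41 Å (bond order 0.21). The 45 steps of its class, computed alike, have a median of 52% for how far the two forming and breaking bonds have come at the saddle point, and eight of ten lie between 50% and 54%; here it is 49% on the mean: this step lies at the lower edge of that span, within a point of its end. These steps split at their median reaction energy, +4.2 kcal/mol: the less uphill half has its saddle points at a median of 51%, the other half at 53%: in this class the bonds have come less far at the saddle points of the less uphill steps; this step is of the less uphill half. The 116 classes computed alike, cut in three by their median reaction energies: in the most downhill third (-107.7 kcal/mol to -31.9 kcal/mol) the classes' saddle points lie at a median of 27%, in the middle third at 40%, in the third at the uphill end (-6.0 kcal/mol to +37.8 kcal/mol) at 51%; this step's class, at +4.2 kcal/mol, is of the last third; for related steps textbooks know this direction, the more downhill the earlier the saddle point, as the Hammond postulate. Of every 100 steps of this step's class 0 have the bond in Si4-C6's place further along at the saddle point, 100 the one in Si4-C9's place, and in 0 the two are level or no call can be made; in this step Si4-C9 is the further along. On a next step of this step's class allow for 2 points to either side of the class's median: eight of ten or more of its steps lie within that; less far the less uphill that next step is.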